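Notes on the step as drawn: `C(=O)(C)c1ccc(cc1)Sc1n(c2ncnc(N)c2n1)CCC[C:9]#[CH:5].C1CC(CCC1)[N:8]=[N+:6]=[N-:7]>>C1CC(CCC1)[n:8]1[n:6][n:7][c:9](CCCn2c(nc3c2ncnc3N)Sc2ccc(C(=O)C)cc2)[cH:5]1`

In kind, the step is a cycloaddition of an azide to a terminal alkyne that gives the 1,4-triazole.

Alkyne side: C5 is the terminal alkyne carbon and carries one hydrogen. C9 is its partner in the triple bond and carries a chain of three methylene groups. That chain runs to a ring nitrogen of a fused two-ring system, which also bears an amino group and, through a sulfur, a benzene ring with an acetyl group. Azide side: N8 is the nitrogen bonded to the cyclohexyl ring, N6 is the central nitrogen with the formal plus charge, and N7 is the terminal nitrogen with the formal minus charge.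

C5-N8 and C9-N7 are the two new bonds, joining the alkyne carbons to the outer azide nitrogens. The product holds a new five-membered ring of two carbons and three nitrogens. No bond breaks in the drawing: C5-C9, N8-N6 and N6-N7 all remain as bonds in that ring.

Open questions. How long are C5-N8 and C9-N7 in the transition state, and do they match? What bond orders do they have there, and what are the bond orders of C5-C9, N8-N6 and N6-N7 in the same structure? Which partner gives up charge? How high is the barrier, and where does the product side lie in energy?

Charges and Wiberg bond orders are from GFN2-xTB. The origin of both geometries and energies is a neural network potential, OrbMol v2. The potential mimics ωB97M-V/def2-TZVPD. Energies and geometries both carry a correction from a small network trained on related steps at the potential's target DFT level.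

Lengths come before anything else. The calculation finds lengths of 2.16 Å for C5-N8 and 2.16 Å for C9-N7 in the transition structure. For comparison, the optimised product has C5-N8 at 1.35 Å at the end of the path and a C9-N7 distance of 1.36 Å at the product end of the path.

Now the bond orders. The two new bonds appear as C5-N8 with a bond order of 0.24 in the transition state and C9-N7 with a bond order of 0.25. The alkyne unit has C5-C9 with a bond order of 2.60. Along the azide, the computed structure has N8-N6 with a bond order of 1.49 and N6-N7 with a bond order of 2.06.

Which partner gives up charge, then? The substrate has given up electron density at the saddle point, and the cyclohexyl azide has taken up electron density at the transition state.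

Last come the energies. The zero is the separate molecules, in gas-phase electronic energy. This step has a 15.6 kcal/mol barrier. And the ring-closed side? The calculation returns an energy of reaction of -79.5 kcal/mol, between the isolated, relaxed molecules of the two sides. The barrier comes from one starting conformer.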